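The bonds that have to be made and broken carry the atom labels of the reaction `c1cc([C@H:3]2O[CH2:8][CH:5]=[CH:2]2)ccn1>>c1cc(-[c:3]2o[cH:8][cH:5][cH:2]2)ccn1.[H][H]`. The step drawn here, read from left to right, is a loss of dihydrogen from a five-membered ring (a 1,4-elimination across the ring). The reactant is a dihydrofuran: a five-membered ring of one oxygen and four carbons, C3, C2, C5 and C8, with a pyridine ring as its one substituent. C3 is bonded to the ring oxygen, to C2, to H3 and to the pyridine ring, which it joins at the carbon opposite the pyridine nitrogen. C3 is the one stereocentre of the molecule. C8, the other ring carbon bonded to oxygen, is a methylene carbon: it bears H8 and a second hydrogen that carries no label, and it is bonded to C5. C2 and C5 each bear one hydrogen and share the one double bond of the five-membered ring. The two reacting hydrogens therefore stand on the two carbons bonded to oxygen, and C2 and C5 lie between those carbons on the all-carbon side of the ring. H3-C3 breaks and C8-H8 breaks, while H3-H8 forms, and this pair of hydrogens makes up the dihydrogen product. In the same step, C3-C2 rises to a double bond, C5-C8 rises to a double bond, and C2-C5 drops to a single bond. No bond to the ring oxygen is made or lost, and the pyridine ring has no changing bond. The product is a furan with two double bonds in its five-membered ring: C3 now bears the pyridine ring and no hydrogen, C8 bears one hydrogen, and the stereocentre is gone. Both barriers count from the reactant at its lowest located minimum, at B3LYP-D3(BJ)/def2-SVP, with geometries and harmonic frequencies of that level, as an ideal gas at 298.15 K and 1 atm; in this class one molecule passes through the saddle point. The Gibbs free energy of activation is the electronic barrier plus the changes in zero-point energy and thermal enthalpy, plus the entropy term, which is minus the temperature times the change in entropy. 48.5 kcal/mol in electronic energy, 44.6 kcal/mol in free energy: a correction of -3.9 kcal/mol. Four in five of 159 counted reactions of the class show a correction from -4.8 kcal/mol to -3.7 kcal/mol, median -4.1 kcal/mol; here it lies inside that range. For a further reaction of the class: its electronic barrier less 4.1 kcal/mol, margin 0.7 kcal/mol: enough in at least four of five counted reactions. What the median correction gives here, 44.4 kcal/mol, misses the computed 44.6 kcal/mol by 0.2 kcal/mol: inside the margin.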